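`CC1O[NH:5][C:4]1(N)[O:3][C:8](C)=O`

Four atoms carry this step: N5, C8, O3 and C4. At the saddle point they form a ring of four reacting atoms. I start from `CC1O[NH:5][C:4]1(N)[O:3][C:8](C)=O`. I read off what is joined to what. C4 holds an amino group, the ring nitrogen N5 and the ester oxygen O3. O3 in turn holds the acetyl carbon C8. The target is `CC(O[NH:5][C:8](C)=O)[C:4](N)=[O:3]`. There the acetyl group sits on N5, and C4 is the carbon of an amide.

I go through the bonds one by one. N5-C8 forms. C8-O3 breaks. That moves the acetyl group from oxygen to nitrogen. N5-C4 breaks, which opens the ring drawn in the starting molecule. C4-O3 rises to a double bond. I commit to this list: one bond forms, two bonds break, one bond changes its order.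

The geometries come next. The saddle point and the minima on both sides were optimised at B3LYP-D3(BJ)/def2-SVP in the gas phase. Every other level is a single point on those structures.

Now my questions. How high is the barrier at the geometry's own level? What do the other two levels make of it? How much does the number move from level to level? And what becomes of the reaction energy?

A convention before any energy: energies are given in electronic energy at B3LYP-D3(BJ)/def2-SVP in the gas phase, unless something else is named, and a barrier is counted from the minimum at the reactant end of the path.

I take the barriers in the order of the level names. For this acyl shift, with the saddle point and the minima on both sides kept as optimised at B3LYP-D3(BJ)/def2-SVP, the barrier in electronic energy above the minimum at the reactant end of the path in the gas phase comes to 27.0 kcal/mol at B3LYP-D3(BJ)/def2-SVP, 27.7 kcal/mol at B3LYP/def2-SVP and 29.9 kcal/mol at ωB97M-V/def2-TZVP.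

The reaction energies get their own turn. The geometry's own level yields a reaction energy in electronic energy between the minima at the two ends of the path at B3LYP-D3(BJ)/def2-SVP in the gas phase that comes to -35.5 kcal/mol. The next single point has a reaction energy in electronic energy between the minima at the two ends of the path at B3LYP/def2-SVP//B3LYP-D3(BJ)/def2-SVP in the gas phase that comes to -35.7 kcal/mol. The third level returns a reaction energy in electronic energy between the minima at the two ends of the path at ωB97M-V/def2-TZVP//B3LYP-D3(BJ)/def2-SVP in the gas phase that comes to -30.8 kcal/mol.

Then the shifts of the barrier, in the same order. Set against B3LYP-D3(BJ)/def2-SVP, B3LYP/def2-SVP//B3LYP-D3(BJ)/def2-SVP moves the barrier, counted from the minimum at the reactant end of the path, by 0.7 kcal/mol, which counts as about the same, both in electronic energy in the gas phase. Set against B3LYP-D3(BJ)/def2-SVP, ωB97M-V/def2-TZVP//B3LYP-D3(BJ)/def2-SVP raises the barrier, counted from the minimum at the reactant end of the path, by 2.9 kcal/mol, both in electronic energy in the gas phase.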